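In `COC[B@@H-:1](C)[N+:5](C)=[CH2:9]>>COC[B:1](C)[N:5](C)[CH3:9]`, B1, a stereocentre as drawn, carries four different partners: a methyl group, a methoxymethyl group, H1 and N5. N5 carries a methyl group and is double-bonded to C9, a methylene end with two hydrogens.

As drawn, from left to right, this step is a hydride shift from boron to carbon in the Lewis adduct of a borane and an imine.

The step starts from the Lewis adduct of the borane and the imine, and the B-N bond stays; the saddle point and the path are computed here for that adduct alone, in the gas phase.

Which bonds change between these atoms? H1 passes from B1 to C9. The H1-C9 bond forms, the B1-H1 bond breaks, and C9-N5 drops to a single bond.

What stands at each atom in the product `COC[B:1](C)[N:5](C)[CH3:9]`? C9 is now a methyl group with three hydrogens, one of them the former H1, so N5 carries two methyl groups beside B1. B1 has three partners and is no stereocentre.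

Where are the formal charges? The reactant `[CH2:9]=[N+:5](C)[B@H-:1](C)COC` has a negative one on B1 and a positive one on N5; the product has none.

All barriers rest on electronic energies from B3LYP-D3(BJ)/def2-SVP; each barrier stands above the reactant at its lowest located minimum; the structures are the gas-phase ones throughout, and a solvent model is laid on them in single-point calculations.

This step's barrier is 31.1 kcal/mol in the gas phase and 32.3 kcal/mol in a conductor-like polarizable continuum model of toluene, and the shift is +1.2 kcal/mol.

Across the 108 steps counted in this class, the median shift of the barrier is +1.4 kcal/mol; eight of ten lie between +1.0 kcal/mol and +1.8 kcal/mol; this step is one of the counted; it lies within that span.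

Should a further step of the class come up, add 1.4 kcal/mol to the value in the gas phase, and the result estimates that step's barrier in the conductor-like model of toluene, plus or minus 0.4 kcal/mol, the farthest that the span runs from its median; the margin takes up the spread of the shift: how near a continuum model comes to a real solvent is another matter.

This step's barrier by the rule is 31.1 kcal/mol plus 1.4 kcal/mol, which is 32.5 kcal/mol; in the conductor-like model of toluene the calculation finds 32.3 kcal/mol; the two lie 0.2 kcal/mol apart, inside the margin; had nothing been added, 1.2 kcal/mol would lie between the two.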